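Student: What happens to the bonds when this open chain closes to a ring, and how high is the barrier on the way?

Tutor: Let us take it slowly and start at the reactant end of the path, where the molecule is the open chain on the left of this reaction: `C[C:5](/[CH:1]=[C:8](/c1cccc([N+](=O)[O-])c1)[CH:3]=[CH2:9])=[C:7]=O>>C[C:5]1=[CH:1][C:8](c2cccc([N+](=O)[O-])c2)=[CH:3][CH2:9][C:7]1=O`. As drawn, from left to right, this step is a six-electron ring closure of a dienylketene to a cyclohexa-2,4-dienone.

Read the left side atom by atom. C7 is doubly bonded to the oxygen and doubly bonded to C5. C5 carries a methyl group and is joined by a single bond to C1. C1 is doubly bonded to C8. C8 carries the nitrophenyl ring and is joined by a single bond to C3, and C3 is doubly bonded to C9, a methylene end. That gives a chain of six carbons, in the order C7, C5, C1, C8, C3, C9, with C7 and C9 at its two ends.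

Now the right side. One bond forms, C7-C9. The molecule on the right holds a new six-membered ring of carbons. In the drawing, C5-C1 rises to a double bond, C8-C3 rises to a double bond, and C7-C5, C1-C8 and C3-C9 each drop to a single bond.

To follow this along the path we need energies and bond orders. What follows is electronic energy at B3LYP-D3(BJ)/def2-SVP in the gas phase wherever nothing else is named, with each barrier counted from the minimum at the reactant end of the path. The bond orders are of Wiberg's kind, in the IAO basis.

The pair to watch is C7 and C9. In the calculation, 24% into the stretch of the path in which the bonds change, the electronic energy at B3LYP-D3(BJ)/def2-SVP in the gas phase stands at 5.5 kcal/mol above the minimum at the reactant end of the path; C7-C9 is 2.38 Å long (bond order 0.15).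

Where does the transition state lie? The transition state comes at 38% of the stretch of the path in which the bonds change.

And how high is it? The calculation gives a barrier in electronic energy above the minimum at the reactant end of the path at B3LYP-D3(BJ)/def2-SVP in the gas phase that comes to 6.4 kcal/mol, and beside it stands a barrier in electronic energy above the minimum at the reactant end of the path at ωB97M-V/def2-TZVP//B3LYP-D3(BJ)/def2-SVP in the gas phase that comes to 10.1 kcal/mol.

How far have the bond changes come at that saddle point? Judged by how far the bond changes have come, the transition state is early. Along the path the bonds change in one stage.

At what point of the stretch does C7-C9 reach the middle of its change? C7-C9 reaches half of its change at 55% of the stretch of the path in which the bonds change.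

Now look at C7-C9 again. On the computed path, 99% into the stretch of the path in which the bonds change, the electronic energy at B3LYP-D3(BJ)/def2-SVP in the gas phase stands at 23.3 kcal/mol below the minimum at the reactant end of the path; C7-C9 is 1.61 Å long (bond order 0.92). At 99% of that stretch the path is not yet at its end: the energy there lies 9.1 kcal/mol above the minimum at the product end of the path. The step as a whole comes out with a -32.4 kcal/mol reaction energy in electronic energy between the minima at the two ends of the path at B3LYP-D3(BJ)/def2-SVP in the gas phase.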